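I start from the labels in `O=Cc1ccc([C:8]#[N+:9][S-:5])cc1.[CH:1]#[CH:4]>>O=Cc1ccc(-[c:8]2[n:9][s:5][cH:4][cH:1]2)cc1`: C8-C1 has to form, and S5-C4 has to form. Nothing breaks outright as drawn. C8, N9 and S5 make a chain, with the formal plus charge on N9 and the formal minus charge on S5. C1 and C4 are the two carbons of the alkyne. C8-N9 and C1-C4 are drawn triple in the reactants, and each is a ring bond in the product. The product holds a five-membered ring. The aldehyde group on the benzene ring stays untouched as drawn.

As drawn, from left to right, this step is a 1,3-dipolar cycloaddition of a nitrile sulfide to an alkyne.

So I have two reactants, one saddle point and one product. What I want is the barrier, and that word needs care. From where do I count it? What happens to it when I keep the structures and change the method? What happens to it when the gas phase gives way to a continuum medium?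

I need a convention now: what follows is electronic energy at ωB97M-V/def2-TZVP on geometries from B3LYP-D3(BJ)/def2-SVP in the gas phase wherever nothing else is named, with each barrier counted from the separated molecules. The saddle point stands at a 9.9 kcal/mol barrier in electronic energy above the separated molecules at ωB97M-V/def2-TZVP//B3LYP-D3(BJ)/def2-SVP in the gas phase. Now I move the zero to the minimum that the two partners form. The same saddle point has a 14.8 kcal/mol barrier in electronic energy above the complex of the two partners at ωB97M-V/def2-TZVP//B3LYP-D3(BJ)/def2-SVP in the gas phase. How far apart do the two zeros lie at the level of the geometries? Counted from the complex of the two partners the barrier in electronic energy at B3LYP-D3(BJ)/def2-SVP in the gas phase is 6.0 kcal/mol higher than counted from the separated molecules. Keep basis-set superposition in mind: with a double-zeta basis, partners that sit close use each other's basis functions, so the complex and the saddle point both come out a few kcal/mol too low relative to the separated molecules.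

What do the other methods give on unchanged structures? Keeping the structures of the saddle point and of the minima on both sides as B3LYP-D3(BJ)/def2-SVP gave them, the barrier in electronic energy above the separated molecules in the gas phase is 6.3 kcal/mol at B3LYP-D3(BJ)/def2-SVP, 5.9 kcal/mol at B3LYP-D3(BJ)/6-31G(d), 7.0 kcal/mol at PBE0-D3(BJ)/def2-TZVP, 11.4 kcal/mol at ωB97X-D/def2-TZVP and 9.9 kcal/mol at ωB97M-V/def2-TZVP. I take these one at a time. Set against B3LYP-D3(BJ)/def2-SVP, B3LYP-D3(BJ)/6-31G(d)//B3LYP-D3(BJ)/def2-SVP moves the barrier, counted from the separated molecules, by 0.4 kcal/mol, which counts as about the same, both in electronic energy in the gas phase. Next comes the second method. Set against B3LYP-D3(BJ)/def2-SVP, PBE0-D3(BJ)/def2-TZVP//B3LYP-D3(BJ)/def2-SVP moves the barrier, counted from the separated molecules, by 0.7 kcal/mol, which counts as about the same, both in electronic energy in the gas phase. And the third. Set against B3LYP-D3(BJ)/def2-SVP, ωB97X-D/def2-TZVP//B3LYP-D3(BJ)/def2-SVP raises the barrier, counted from the separated molecules, by 5.1 kcal/mol, both in electronic energy in the gas phase.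

Last, the medium. I have two solvents, each under two continuum models. Going from the gas phase to a conductor-like polarizable continuum model of acetonitrile at B3LYP-D3(BJ)/def2-SVP, in electronic energy, raises the barrier, counted from the separated molecules, by 2.4 kcal/mol. Same solvent, other model. Going from the gas phase to the SMD (solvation model based on density) continuum model of acetonitrile at B3LYP-D3(BJ)/def2-SVP, in electronic energy, raises the barrier, counted from the separated molecules, by 2.2 kcal/mol. Now the second solvent. Going from the gas phase to a conductor-like polarizable continuum model of toluene at B3LYP-D3(BJ)/def2-SVP, in electronic energy, raises the barrier, counted from the separated molecules, by 1.2 kcal/mol. And its other model. Going from the gas phase to the SMD (solvation model based on density) continuum model of toluene at B3LYP-D3(BJ)/def2-SVP, in electronic energy, raises the barrier, counted from the separated molecules, by 1.5 kcal/mol.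

Where does the step lead? The path ends with a reaction energy in electronic energy between the minima at the two ends of the path at B3LYP-D3(BJ)/def2-SVP in the gas phase that comes to -77.4 kcal/mol. I also note a reaction energy in electronic energy between the minima at the two ends of the path at ωB97M-V/def2-TZVP//B3LYP-D3(BJ)/def2-SVP in the gas phase that comes to -85.0 kcal/mol.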